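`C/C(OC(C)(C)C)=[C:7]1/[CH2:3][C:5](=O)[O:9]1`

C3-C7 and C5-O9 are the bonds that have to break in `C/C(OC(C)(C)C)=[C:7]1/[CH2:3][C:5](=O)[O:9]1>>CC(OC(C)(C)C)=[C:7]=[O:9].O=[C:5]=[CH2:3]`. The step drawn here, read from left to right, is a [2+2] cycloreversion of a 4-alkylidene beta-lactone to two ketenes. The reactant `C/C(OC(C)(C)C)=[C:7]1/[CH2:3][C:5](=O)[O:9]1` contains a four-membered ring of C3, C5, O9 and C7. C3 is a methylene carbon with two hydrogens, bonded to C5 and C7. C5 carries a carbonyl oxygen outside the ring and is bonded to O9, the ring oxygen. C7 is bonded to O9 and C3, and an exocyclic double bond joins it to a carbon bearing a methyl group and a tert-butoxy group. Once C3-C7 is lost, C5 is the one ring atom left on C3, and C3-C5 rises to a double bond. Once C5-O9 is lost, C7 is the one ring atom left on O9, and O9-C7 rises to a double bond. No new pair of atoms is joined: both of these bonds already stand in the ring as single bonds. C3 and C5, with the two hydrogens and the carbonyl oxygen, make up the unsubstituted ketene `C=C=O`. C7 and O9, with the carbon bearing the methyl and tert-butoxy groups, make up the substituted ketene `CC(=C=O)OC(C)(C)C`. By reaction energy is meant the difference between the separate, relaxed molecules of the two sides; the energies are electronic, in the gas phase; the geometries come from B3LYP-D3(BJ)/def2-SVP and stay the same at both levels. For this step the calculation gives a reaction energy of 36.2 kcal/mol at B3LYP-D3(BJ)/def2-SVP and of 29.6 kcal/mol at B3LYP-D3(BJ)/def2-TZVP; that is a shift of -6.6 kcal/mol. In this class, with 54 steps counted, the median shift is -6.3 kcal/mol and eight of ten fall between -7.4 kcal/mol and -6.0 kcal/mol; this step, one of those counted, lies inside that span. For a further step in this class, take 6.3 kcal/mol off the value at B3LYP-D3(BJ)/def2-SVP, and the result estimates that step's reaction energy at B3LYP-D3(BJ)/def2-TZVP, allowing 1.1 kcal/mol, that span's farthest reach from its median; what the margin covers is the shift's spread among the counted steps, not the error of either level. Worked on this step, 36.2 kcal/mol less 6.3 kcal/mol makes 29.9 kcal/mol; the value computed at B3LYP-D3(BJ)/def2-TZVP is 29.6 kcal/mol; the two values lie 0.3 kcal/mol apart, inside the margin. B3LYP-D3(BJ)/def2-TZVP puts this step's reaction energy too low: on the same geometries ωB97M-V/def2-TZVP gives +36.0 kcal/mol.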